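`C1(CN=C=S)CC[N:5](CC1)C/C(=C/S(=O)(c1ccccc1)=O)CO.[CH3:7][Br:2]`

Two bonds concern us on this board: N5-C7, which forms, and C7-Br2, which breaks, in the step drawn as `C1(CN=C=S)CC[N:5](CC1)C/C(=C/S(=O)(c1ccccc1)=O)CO.[CH3:7][Br:2]>>O=S(=O)(/C=C(\CO)C[N@+:5]1([CH3:7])CC[C@@H](CN=C=S)CC1)c1ccccc1.[Br-:2]`. The drawing shows a displacement of halide from an alkyl halide by a tertiary amine. Let us read the substrate slowly. It holds a six-membered ring with one nitrogen and five carbons. That nitrogen is N5. Outside the ring, N5 bears a methylene joined to an alkene, and that alkene carries a hydroxymethyl group and a phenylsulfonyl group. Another ring carbon carries a methylene with the isothiocyanate group. In the bromomethane, C7 carries three hydrogens and Br2. In the product, N5 carries four carbons and a formal positive charge, and Br2 is a bromide ion.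

That leaves us with questions for the whiteboard. How long are N5-C7 and C7-Br2 at the saddle point? What angle do N5, C7 and Br2 make there?

The bromomethane has C7-Br2 at 1.94 Å in the path's first minimum. The saddle point has 1.97 Å for N5-C7 and 2.47 Å for C7-Br2 in the transition state, and the three atoms show an angle N5-C7-Br2 of 179° in the transition state. The product has an N5-C7 separation of 1.49 Å at the path's product end.

We turn to the bonding now, and GFN2-xTB yielded charges and Wiberg bond orders. The saddle point carries N5-C7 with a bond order of 0.37 in the transition structure and C7-Br2 with a bond order of 0.56.

Which partner gives electrons? In the calculation, the substrate has given up charge at the transition state, and the bromomethane has taken up charge at the transition state.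

How high is the barrier for this step? Geometries and energies are those of the neural network potential OrbMol v2. For the energy, gas-phase electronic energy is meant, measured from the complex of both partners, unless noted. The climb comes out as a 30.1 kcal/mol barrier. The path began from a single initial conformer. The potential imitates ωB97M-V with def2-TZVPD.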